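We have three bonds to make and two to break in `C[CH:4]=[CH2:3].CC(C)[C:8](=[O:5])[O:1][OH:9]>>C[C@H:4]1[CH2:3][O:9]1.CC(C)[C:8]([OH:5])=[O:1]`: C3-O9, C4-O9 and H9-O5 form, while O9-H9 and O9-O1 break. Let us follow the atoms on the board. O9 starts out bonded to O1 and H9, and it ends up in a three-membered ring with C3 and C4. H9 passes from O9 to O5. In the drawing, C3-C4 drops to a single bond, C8-O5 drops to a single bond, and O1-C8 rises to a double bond. The step drawn here, read from left to right, is an epoxidation of an alkene by a peracid (the Prilezhaev reaction).

The saddle point and the minima on both sides were optimised at B3LYP-D3(BJ)/def2-SVP in the gas phase, and every other level here is a single point on those structures. We have some open questions for the board. How high is the saddle point at each level? How far does that number differ from one level to the next? And what separates the two sides of the step?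

Unless something else is named, barriers are counted from the separated molecules and given in electronic energy, in the gas phase, at B3LYP-D3(BJ)/def2-SVP. We take the single points by name: one functional with two basis sets, then two further levels. The shifts go on the board before any barrier. For the first single point, set against B3LYP-D3(BJ)/def2-SVP, PBE0-D3(BJ)/def2-SVP//B3LYP-D3(BJ)/def2-SVP raises the barrier, counted from the separated molecules, by 3.4 kcal/mol; both barriers are in electronic energy in the gas phase. Now we change the basis set alone, and set against B3LYP-D3(BJ)/def2-SVP, PBE0-D3(BJ)/def2-TZVP//B3LYP-D3(BJ)/def2-SVP raises the barrier, counted from the separated molecules, by 4.4 kcal/mol; both barriers are in electronic energy in the gas phase. A new name comes with the third single point: set against B3LYP-D3(BJ)/def2-SVP, ωB97M-V/def2-TZVP//B3LYP-D3(BJ)/def2-SVP raises the barrier, counted from the separated molecules, by 11.0 kcal/mol; both barriers are in electronic energy in the gas phase. We write the fourth single point beside it: set against B3LYP-D3(BJ)/def2-SVP, ωB97X-D/6-311+G(d,p)//B3LYP-D3(BJ)/def2-SVP raises the barrier, counted from the separated molecules, by 8.2 kcal/mol; both barriers are in electronic energy in the gas phase.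

With the shifts in place, we turn to the barriers themselves, in the same order of levels. One set of structures, the saddle point and the minima on both sides as optimised at B3LYP-D3(BJ)/def2-SVP, gives a barrier in electronic energy above the separated molecules in the gas phase of 13.1 kcal/mol at B3LYP-D3(BJ)/def2-SVP, 16.5 kcal/mol at PBE0-D3(BJ)/def2-SVP, 17.5 kcal/mol at PBE0-D3(BJ)/def2-TZVP, 24.1 kcal/mol at ωB97M-V/def2-TZVP and 21.3 kcal/mol at ωB97X-D/6-311+G(d,p).

Now we leave the saddle point and look at the separate molecules of the two sides. The step comes out with a reaction energy of -47.8 kcal/mol in electronic energy between the separate, relaxed molecules of the two sides at B3LYP-D3(BJ)/def2-SVP in the gas phase. For the next two single points we write a reaction energy of -53.2 kcal/mol in electronic energy between the separate, relaxed molecules of the two sides at PBE0-D3(BJ)/def2-SVP//B3LYP-D3(BJ)/def2-SVP in the gas phase and a reaction energy of -50.5 kcal/mol in electronic energy between the separate, relaxed molecules of the two sides at PBE0-D3(BJ)/def2-TZVP//B3LYP-D3(BJ)/def2-SVP in the gas phase. The board closes with a reaction energy of -49.4 kcal/mol in electronic energy between the separate, relaxed molecules of the two sides at ωB97M-V/def2-TZVP//B3LYP-D3(BJ)/def2-SVP in the gas phase and a reaction energy of -51.9 kcal/mol in electronic energy between the separate, relaxed molecules of the two sides at ωB97X-D/6-311+G(d,p)//B3LYP-D3(BJ)/def2-SVP in the gas phase.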